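Drawn with labels on the reacting atoms, the first reaction is `C[C:9](O)([C:6]#N)[C:7](C)(C)[OH:13]>>C[C:9](O)=[C:7](C)C.N#[C:6][OH:13]`, and the second reaction is `C[CH2:4]/[C:1](=[CH:11]\[OH:14])[NH2:12]>>[O:14]=[CH:11][C-:1]=[NH2+:12].C[CH3:4]`. Which barrier stands higher, that of the cyano diol splitting into an enol and cyanic acid or that of the amino enol splitting into ethane and a charged formyl fragment, and does the order in electronic energy carry over to the free energy?

The first reaction starts from a cyano diol, a molecule built on two neighbouring carbons that carry no hydrogen. C9 bears a methyl group, a hydroxyl group and the cyano carbon C6. C7 bears two methyl groups and the hydroxyl group whose oxygen is O13. The hydrogens of this molecule sit on the methyl groups and on the hydroxyl oxygens. C9-C6 breaks, and the cyano group leaves C9. C7-O13 breaks, and the hydroxyl group leaves C7. O13-C6 forms, and this new bond puts that hydroxyl group on the cyano carbon. C9-C7 rises to a double bond. The drawing ends with an enol: C9 carries its methyl group, its own hydroxyl group and the double bond to C7, and C7 keeps its two methyl groups. Beside the enol stands cyanic acid, in which C6 holds its triple bond to nitrogen and O13 keeps its hydrogen. The reacting atoms O13, C6, C9 and C7 form a ring of four atoms at the transition state. No atom of this reaction carries a formal charge on either side.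

The second reaction starts from an amino enol. C1 bears an ethyl group, attached through C4, and an amino group with the nitrogen N12, and C1 is double-bonded to C11. C11 carries a hydrogen and a hydroxyl group made of O14 and H14. The hydrogens of this molecule sit on the ethyl group, on the amino group, on C11 and on O14. C4-C1 breaks, and the ethyl group leaves C1. O14-H14 breaks, H14 goes over to C4, and C4-H14 forms. The ethyl group with the former H14 on C4 is ethane. C1-C11 drops to a single bond, C11-O14 rises to a double bond, and C1-N12 rises to a double bond. What remains is the chain of O14, C11, C1 and N12: C11 is now a formyl carbon, N12 still holds its hydrogens and carries a formal plus charge, and C1 carries a formal minus charge. Five of the six named atoms, C4, C1, C11, O14 and H14, form a ring at the transition state, and N12 stands outside that ring.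

Side by side, the drawings share a plan. In each, two bonds break and one bond forms, a carbon-carbon bond breaks at a carbon that carries nitrogen, and the other broken bond runs to oxygen. In each, the departing carbon takes up the new bond. The drawings part in what moves: the first reaction hands a whole hydroxyl group to the departing carbon, the second reaction a lone hydrogen. The first reaction makes a carbon-carbon double bond out of a single one, whereas the second reaction begins with a carbon-carbon double bond and gives it up. Nitrogen stands at the changing bonds of the second reaction alone, and that reaction alone ends with formal charges.

For the pairing itself, in the second reaction a hydrogen is among the atoms whose bonds form or break, in the first reaction none is; both start from one molecule and end as more than one; the two are paired because their electronic barriers lie within 5.0 kcal/mol, their heavy atoms within three, they share no molecule and are not of one class.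

All barriers here stand at ωB97M-V/def2-TZVP on geometries from B3LYP-D3(BJ)/def2-SVP in the gas phase; each barrier is counted from the minimum at the reactant end of the path. Zero-point and thermal terms come from a frequency calculation at B3LYP-D3(BJ)/def2-SVP, at 298.15 K. The first reaction's barrier in kcal/mol: electronic energy 72.6; with zero-point energy 70.4; enthalpy 70.1; free energy (harmonic, 1 atm) 70.5; free energy (low modes after Grimme, 1 M) 70.6. The second reaction's barrier in kcal/mol: electronic energy 73.8; with zero-point energy 69.1; enthalpy 69.1; free energy (harmonic, 1 atm) 69.3; free energy (low modes after Grimme, 1 M) 69.1. Moving the standard state from 1 atm to 1 M leaves both free-energy barriers as they are: in each reaction one species goes in and one saddle point comes out. What is left of the last step once the standard state is set aside, about +0.1 in the first reaction and about -0.1 kcal/mol in the second, is the low modes' treatment after Grimme.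

The second reaction's barrier is the higher by 1.2 kcal/mol in electronic energy and the lower by 1.5 kcal/mol in free energy (low modes after Grimme, 1 M): the two have changed places. Step by step, the first reaction's barrier less the second's changes by +2.5 with zero-point energy, by -0.3 on the way to enthalpy, by +0.2 on the way to free energy and by +0.3 kcal/mol in the last step; a plus raises the first reaction's barrier against the second's. The largest of the four parts is that of zero-point energy; that step leads in 81 of every 100 pairs of this kind (a hydrogen at the changing bonds in one reaction alone; both from one molecule to more than one) chosen as this one is, computed alike, in which one step leads at all. Zero-point energy shifts the second reaction's barrier by -4.7 and the first reaction's by -2.2 kcal/mol; the lower of the two steps is the second reaction's.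

O14-H14 sits in the second reaction as drawn at the hydroxyl group on C11, the carbon double-bonded to C1. As drawn, the first reaction starts with eleven bonds to hydrogen, the second with nine. The first reaction has eleven modes above 2,500 cm-1 in the reactant and eleven at the saddle point; the second has nine and eight; in both the first count equals the number of bonds to hydrogen atoms; O14-H14, the one bond to hydrogen that breaks in the second reaction, stands beside one such mode that is missing at its saddle point; the first reaction has no bond to hydrogen that breaks and keeps every such mode. Of the two zero-point steps the modes above 2,500 cm-1 give -0.6 in the first reaction and -5.6 kcal/mol in the second, the lower in the second reaction; all other modes together give -1.6 in the first and +0.9 kcal/mol in the second. The zero-point step is the lower where a hydrogen is among the atoms whose bonds form or break, as in 82 of 100 pairs of this kind; here every pair of the kind is counted, whichever step leads, and only the two zero-point steps are compared. Stretches of bonds to hydrogen make up the modes above 2,500 cm-1; the second reaction's saddle point has one such stretch fewer than the reactant, that of the bond to hydrogen that breaks, and that stretch's zero-point energy comes off the barrier; all other modes together close again 2.5 kcal/mol of the gap of 5.0 kcal/mol that the modes above 2,500 cm-1 put between the two zero-point steps.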